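`CN(C)[C:4]([O:1][CH2:9][C:5](c1ccccn1)=[CH2:3])=[S:2]`

The ring of atoms in which the bonds change has six members at the saddle point: O1, C9, C5, C3, S2 and C4, in that order around. They lie roughly as in the chair form of cyclohexane, not as in its boat form. The step that passes through this ring is `CN(C)[C:4]([O:1][CH2:9][C:5](c1ccccn1)=[CH2:3])=[S:2]>>CN(C)[C:4](=[O:1])[S:2][CH2:3][C:5](c1ccccn1)=[CH2:9]`. As drawn, from left to right, this step is a concerted [3,3] rearrangement of an O-allylic thiono compound to the S-allylic thiolo compound.

What is the molecule at the start? It is built around C4, a carbon with three partners: a dimethylamino group, S2 by a double bond and O1 by a single bond. O1 is joined to C9, a methylene carbon. C9 is joined to C5, and C5 is joined to C3, a terminal methylene carbon, by a double bond.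

What is the molecule at the end? C4 still holds the dimethylamino group, but now O1 is its double-bonded partner and S2 its single-bonded one. S2 is joined to C3, now a methylene carbon bound to C5 by a single bond. C5 is joined to C9, now the terminal methylene carbon, by a double bond.

Which bonds are made and lost? S2-C3 forms, a new carbon-sulfur bond. O1-C9 breaks, and the oxygen parts from the carbon that held it. One bond forms and one breaks, on opposite sides of the ring of reacting atoms.

What happens to the bonds between them? C4-O1 rises to a double bond, and S2-C4 drops to a single bond. In the three-carbon unit, C9-C5 rises to a double bond, and C5-C3 drops to a single bond.

What do the reacting atoms bear? C5, the middle carbon of the three-carbon unit, carries a pyridine ring, bound through the ring carbon next to the ring nitrogen. C4 carries the dimethylamino group, its nitrogen holding two methyl groups. C9 and C3 each bear two hydrogens and no other group, on both sides of the reaction.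

How far have the two bonds come at the saddle point, and does this step go with its class?

How far a bond has come means the share that it has made of its change in Wiberg bond order between the path's two ends; energies are electronic, at B3LYP-D3(BJ)/def2-SVP, in the gas phase, counted from the minimum at the reactant end of the path. The barrier comes to 26.4 kcal/mol, the reaction energy to -11.0 kcal/mol. At the saddle point S2-C3 measures 2.49 Å (bond order 0.36) and O1-C9 measures 1.85 Å (bond order 0.46).

43%: so far, on the mean, the two forming and breaking bonds have come at the saddle point; over 205 steps of the class, computed alike, the median is 42%, and the middle eight tenths run from 40% to 44%: this step lies at the upper edge of that span, within a point of its end. Up to a reaction energy of -11.7 kcal/mol, their median, these steps make up the more downhill half, with saddle points at a median of 41%; the other half at 43%: 2 points apart, the more downhill half the less far along, but step by step the tie is weak (a correlation of +0.47 between reaction energy and progress; under +0.50): in this class the two halves do not part clearly; this step is of the less downhill half. Three classes computed alike, in the order of their median reaction energies, each with that median and with the median of how far the bonds have come at its saddle points: 126 steps of the kind a 1,3-dipolar cycloaddition of an azomethine imine to an alkene: -37.4 kcal/mol, 31%; this step's own class, 205 steps: -11.7 kcal/mol, 42%; 113 steps of the kind a loss of dihydrogen from a cyclohexa-1,4-diene to an arene: -2.4 kcal/mol, 48%. In 0 of every 100 steps of this step's class the bond that stands in S2-C3's place is further along at the saddle point than the one in O1-C9's, in 77 the other way round; in 23 the two are level or no call can be made; for this step no call can be made. In this step's class the bonds have come within 2 points of the class's median in eight of ten or more of the steps: so much to allow for on a next step of the class.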